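Let us put on the board what the forecaster could see, and what not. It had the two drawings, `O[CH:6]([CH3:2])[CH2:4]C[C:7]#[CH:9]>>O[CH:6]=[CH2:2].C1[C:7](=[CH2:9])[CH2:4]1`, the list of bonds that change, and the level and medium of the calculation. It had no number from that calculation.

We read the drawings ourselves. The reactant `O[CH:6]([CH3:2])[CH2:4]C[C:7]#[CH:9]` is one chain. C6 bears the hydroxyl group, the methyl carbon C2 and the methylene carbon C4. One further methylene carbon links C4 to C7, and C7 is joined to the terminal carbon C9 by a triple bond. On the product side we have two molecules, `O[CH:6]=[CH2:2]` and `C1[C:7](=[CH2:9])[CH2:4]1`. Between the two drawings C2-H2 breaks and C9-H2 forms. C6-C4 breaks and C4-C7 forms, which closes a ring of three carbons. C6-C2 rises to a double bond, and C7-C9 drops to a double bond. The reacting atoms H2, C2, C6, C4, C7 and C9 make a ring of six at the saddle point.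

Now the forecast. The forecaster reasoned that H2 is an unactivated methyl hydrogen, so that nothing would stabilise C2 at the transition state. In the forecaster's view the hydroxyl group on C6 would give only limited help to the developing double bond. It reasoned that the alkyne should be a poor taker of hydrogen. It thought that closing the small ring while four bonds change at once would make the step much more demanding than a plain six-centred hydrogen shift. The barrier was therefore expected to be very high. The forecaster argued that the bonds given up would be only partly repaid by the new ones, so that the reaction should cost energy. The forecaster concluded that the transition state should be late. It pictured C2-H2 as strongly stretched there, and it expected C9-H2 to be fairly short by then.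

Next we look at the saddle point itself. For the four forming and breaking bonds the calculation gives 1.36 Å for C9-H2 and 2.05 Å for C4-C7 and 1.36 Å for C2-H2 and 2.38 Å for C6-C4 at the transition state. To ask how much bonding sits in those distances we need a convention: the charges are IAO charges and the bond orders are of Wiberg's kind, in the IAO basis, at B3LYP-D3(BJ)/def2-SVP on the data set's geometries. On the hydrogen, the calculation gives C2-H2 with a bond order of 0.47 at the transition state and C9-H2 with a bond order of 0.44. On the carbon skeleton it gives C6-C4 with a bond order of 0.40 and C4-C7 with a bond order of 0.43. The two bonds that only change their order come out as C6-C2 with a bond order of 1.35 and C7-C9 with a bond order of 2.32. On the hydrogen between its two carbons: at the transition state, C2-H2 and C9-H2 are about equally far along. On the two new bonds: at the transition state, C9-H2 and C4-C7 are about equally far along. Over all four: the four forming and breaking bonds have made 50% of their change in bond order on average at the transition state.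

Now we need energies, and a convention for them: the level is B3LYP-D3/TZVP in the gas phase and the energies are given in electronic energy, unless something else is named; a barrier is counted from the reactant as the data set optimised it on its own. The energies are the RGD1 data set's own, at B3LYP-D3/TZVP; the set assigned the saddle point to this reaction with a trained classifier and reports no path followed from it at a DFT level; bond orders and charges are ours, at B3LYP-D3(BJ)/def2-SVP on the data set's geometries. For the forward direction the calculation gives a barrier in electronic energy at B3LYP-D3/TZVP in the gas phase (above the reactant as the data set optimised it on its own) that comes to 93.8 kcal/mol. Between the two sides it gives a reaction energy in electronic energy at B3LYP-D3/TZVP in the gas phase (between the molecules of the two sides, each as the data set optimised it on its own) that comes to 27.7 kcal/mol. For the way back it gives a 66.1 kcal/mol reverse barrier in electronic energy at B3LYP-D3/TZVP in the gas phase (above the separate products, each as the data set optimised it on its own).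

We go through the verdicts item by item. On the barrier: the blind forecast of 75.0 kcal/mol for the barrier in electronic energy at B3LYP-D3/TZVP in the gas phase (above the reactant as the data set optimised it on its own) was 18.8 kcal/mol too low. On the place of the saddle point: the blind forecast that the transition state would be late does not hold: the saddle point is central. On the forming bond to hydrogen: the blind forecast of 1.34 Å for C9-H2 at the transition state was 0.02 Å too short, which counts as a hit. On the breaking bond to hydrogen: the forecast of 1.48 Å for C2-H2 was 0.12 Å too long, which counts as a hit.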